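Bonds to make and break, named by label, start from the drawing: `CC(=O)OCc1ccc[c:5]([N:4]=[N+:7]=[N-:6])[n:3]1>>CC(=O)OCc1ccc[c:5]2[n:4][n:7][n:6][n:3]12`. The step drawn here, read from left to right, is an azide-tetrazole ring closure. To make: N3-N6, one new bond. To break: none. On the left stands a pyridine ring with N3 as its ring nitrogen. C5, next to N3, carries the azide group as a chain of three nitrogens: N4 on C5, then N7, then the end atom N6. As drawn, N7 has a formal plus charge and N6 a formal minus charge, and the molecule is neutral overall. The ring carbon on the other side of N3 bears a methylene joined through oxygen to an acetyl group, which makes that side chain an acetate ester. On the right stands a fused bicycle with no formal charges. A five-membered ring closes through C5, N4, N7, N6 and N3, a tetrazole ring, and it shares two atoms, C5 and N3, with the six-membered ring. N6 has two ring neighbours here, N7 and N3. N3 has three: C5, N6 and the carbon with the side chain.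

Each reaction energy is taken between the reactant and the product, each at its lowest located minimum; the energies are electronic, in the gas phase; only the level of the energy changes: the geometries are those of B3LYP-D3(BJ)/def2-SVP. This step's reaction energy reads -2.4 kcal/mol at M06-2X/def2-TZVP and -4.6 kcal/mol at ωB97M-V/def2-TZVP: the reaction energy shifts by -2.2 kcal/mol. Over 401 counted steps of this class, the shift has a median of -2.4 kcal/mol, eight of ten from -2.9 kcal/mol to -2.2 kcal/mol; this step is among those counted and lies at the upper end of that span. With a further step of this class in hand, the reaction energy at ωB97M-V/def2-TZVP is estimated as the one at M06-2X/def2-TZVP less 2.4 kcal/mol, with a margin of 0.5 kcal/mol, as far as that span reaches from the median; what the margin covers is the shift's spread among the counted steps, not the error of either level. Worked on this step, -2.4 kcal/mol less 2.4 kcal/mol makes -4.8 kcal/mol; the value computed at ωB97M-V/def2-TZVP is -4.6 kcal/mol, a gap of 0.2 kcal/mol, inside the margin.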